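Bonds to make and break, read by their labels off the drawing: `CO[c:8]1o[cH:9][cH:2][cH:3]1.N#C[C:7]#[C:1]C#N>>CO[C@:8]12O[C@H:9]([CH:2]=[CH:3]1)[C:1](C#N)=[C:7]2C#N`.

The step drawn here, read from left to right, is a Diels-Alder reaction with an alkyne as the dienophile.

C8-C7 and C9-C1 are the two bonds to make, each a new carbon-carbon single bond, and no bond breaks outright. The left side holds two separate molecules. One is a methoxyfuran, a five-membered ring of four carbons and one oxygen; C8 and C9 are the two ends of its diene, with C8-C3 and C2-C9 drawn as the double bonds. The other is dicyanoacetylene, with the triple bond C7-C1 in the middle of the chain. The right side holds one molecule, a bicycle: a six-membered all-carbon ring made of C8, C3, C2, C9, C1 and C7, with the former ring oxygen as a one-atom bridge across C8 and C9. C8-C3 and C2-C9 each drop to a single bond, C3-C2 rises to a double bond, and C7-C1 drops from a triple to a double bond. At the reacting atoms, C8 carries the methoxy group and C9 a hydrogen, while C7 and C1 each carry one cyano group. C8 and C9 are both stereocentres in the product as drawn.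

A single level serves throughout, B3LYP-D3(BJ)/def2-SVP in the gas phase, for geometries and harmonic frequencies too; in this class two molecules become one; both reaction energies are taken between the separate, relaxed molecules of the two sides, the reactant side's energy being taken off the product side's; 298.15 K, every species an ideal gas at 1 atm.

This step has an electronic reaction energy of -18.6 kcal/mol; in free energy it stands at -4.4 kcal/mol: a correction of +14.2 kcal/mol.

By itself the entropy term is +12.9 kcal/mol: of two molecules' translation and rotation only one molecule's is left in the product; zero-point energy and thermal enthalpy make up the other +1.3 kcal/mol of the correction.

Whatever the class, over 22,021 computed steps in which two molecules become one, the largest with 28 non-hydrogen atoms, around a median of +18.1 kcal/mol, four in five of the corrections lie from +16.1 kcal/mol to +19.7 kcal/mol; so a step of no known class is estimated by its electronic reaction energy plus 18.1 kcal/mol, with 2.0 kcal/mol as the margin. The margin is too narrow for some kinds of joining, though, whose correction is only about 15 kcal/mol.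

Counting this class alone, 121 steps give a median correction of +16.6 kcal/mol, four in five between +15.6 kcal/mol and +19.0 kcal/mol; the step told here stands under that range.

With the class known, add 16.6 kcal/mol to a further step's electronic reaction energy to get the one in free energy, with a margin of 2.4 kcal/mol, that range's farthest reach from its median; the margins told here describe the correction's spread, not the reaction energy's accuracy.

For this step the count of molecules alone leads to -0.5 kcal/mol, the calculation to -4.4 kcal/mol: a gap of 3.9 kcal/mol, outside the count's margin of 2.0 kcal/mol.

Worked with the class's median, -18.6 kcal/mol plus 16.6 kcal/mol comes to -2.0 kcal/mol, 2.4 kcal/mol from the computed -4.4 kcal/mol, inside the class's margin of 2.4 kcal/mol; the nearer estimate is the class's; since the class's margin is the longer side of the class's range, a step beyond the end nearer the median can still lie inside that margin.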